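Which bonds have to be made, which have to be broken, and between which labelled atoms? You read that off the reaction as drawn: `O=[N+]([O-])c1ccc([C:4]#[N+:7][CH2-:5])cc1.CC(=O)[C:2]#[CH:3]>>CC(=O)[C:2]1=[CH:3][C:4](c2ccc([N+](=O)[O-])cc2)=[N:7][CH2:5]1`. The step drawn here, read from left to right, is a 1,3-dipolar cycloaddition of a nitrile ylide to an alkyne.

Start on the left, where you have two molecules. The ylide, `[CH2-:5][N+:7]#[C:4]c1ccc([N+](=O)[O-])cc1`, has a chain of three atoms to look at: C4, N7 and C5. N7 bears the formal plus charge, and C5, a carbon with two hydrogens, bears the formal minus charge. What does C4 carry? A phenyl ring with a nitro group para to C4. The alkyne, `[CH:3]#[C:2]C(C)=O`, has its triple bond between C2 and C3. C2 carries an acetyl group, and C3 carries a hydrogen.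

Now the right, where you have one molecule, `CC(=O)[C:2]1=[CH:3][C:4](c2ccc([N+](=O)[O-])cc2)=[N:7][CH2:5]1`, with a five-membered ring that holds one nitrogen. What is new there? Two bonds form, C4-C3 and C5-C2. Which way round does the alkyne go on? The hydrogen-bearing C3 is bonded to the aryl-bearing C4, and the acetyl-bearing C2 is bonded to C5.

And what is gone? You will find no bond marked as breaking outright. C4-N7 is drawn triple on the left and double on the right, and C3-C2 is drawn the same way. The formal charges on N7 and C5 are gone as well: on the right, C5 is a ring methylene and N7 is a neutral ring nitrogen.

The class is one in which two molecules become one; a reaction energy here is the product side's energy less the reactant side's, taken between the separate, relaxed molecules of the two sides; geometries, harmonic frequencies and energies are all computed at B3LYP-D3(BJ)/def2-SVP in the gas phase. A correction of +5.8 kcal/mol leads from this step's reaction energy of -99.0 kcal/mol in electronic energy to -93.2 kcal/mol with zero-point energy. The correction is a change in zero-point energy, the energy that every vibration keeps even at absolute zero: one molecule made from two has more vibrations than the two had together. For the 22,029 computed steps of whatever class in which two molecules become one, the largest with 28 non-hydrogen atoms, the middle one of the corrections is +4.5 kcal/mol; four in five stay between +3.4 kcal/mol and +5.6 kcal/mol; so a step of no known class is estimated by its electronic reaction energy plus 4.5 kcal/mol, with 1.1 kcal/mol as the margin. That count is mostly of cycloadditions, though, and a whole class of any kind can lie outside its margin. Set apart as this class, 296 counted steps show a median correction of +5.7 kcal/mol, with +5.4 kcal/mol to +6.4 kcal/mol for four in five; this step's own correction lies inside that range. The class's rule gives a further step's reaction energy with zero-point energy as its electronic reaction energy plus 5.7 kcal/mol, give or take 0.7 kcal/mol, that range's farthest reach from its median; what the margin covers is the correction's spread, not the error of a reaction energy. On this step the coarser rule gives -94.5 kcal/mol against -93.2 kcal/mol computed: 1.3 kcal/mol apart, outside the coarser rule's margin of 1.1 kcal/mol. The class's rule yields -99.0 kcal/mol plus 5.7 kcal/mol, that is -93.3 kcal/mol, and leaves 0.1 kcal/mol to the computed -93.2 kcal/mol: inside the class's margin of 0.7 kcal/mol; the nearer estimate is the class's.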